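A: How high is the barrier in this step?

B: Take the drawing first. The partners are an aryl propyl ketone and a ruthenium hydride complex. `CCC[C:4](c1cc(C(C)(C)C)c2c(c1)[C@](C)(CC)CO2)=[O:6].[RuH2:3]<-1<-2(<-[P](C)(CC[NH:1]1CC[P]2(C)C)C)<-[C-]#[O+]>>CCC[C@@H:4](c1cc(C(C)(C)C)c2c(c1)[C@](C)(CC)CO2)[O-:6].[RuH+:3]<-1<-2(<-[C-]#[O+])<-[NH:1](CC[P]2(C)C)CC[P]1(C)C`

A: I see the carbonyl carbon C4 with O6 on it, a propyl chain and a benzene ring. That ring carries a tert-butyl group and is fused to a five-membered ring holding an oxygen and a carbon with methyl and ethyl groups. What kind of step is this?

B: What happens here is the shift of a hydride from a pincer complex of ruthenium to a carbonyl group, as far as the ion pair.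

A: Then let us read it point by point.

B: OrbMol v2 (a neural network potential) yielded both energies and geometries.

A: What sits on the metal?

B: At the start Ru3 carries carbon monoxide and an amine pincer with two dimethylphosphino arms. Each arm closes a five-membered ring with Ru3. Ru3 also holds H3 and a hydrogen without a label, and N1 holds H1. Arrows in the drawing mark ligands that give both electrons of the bond.

A: Which atoms take part?

B: In the drawing C4-H3 forms, and Ru3-H3 breaks. In the end drawing, C4 carries the propyl chain, the aryl ring, the former H3 and O6. O6 bears the negative charge and Ru3 the positive one.

A: Do the partners lie apart at the outset?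

B: At the start the two drawn molecules lie together as one complex. No bond lengths are given for the start and the end, as too few were checked.

A: Where does H3 sit on its way across?

B: C4-H3 is 1.61 Å at the top, and Ru3-H3 comes to 1.76 Å at the top. The angle Ru3-H3-C4 is 140° at the top.

A: And H1?

B: O6···H1 is 1.82 Å at the top, and N1-H1 is 1.03 Å at the top. The angle N1-H1-O6 measures 155° at the top.

A: What of the carbonyl group and the pincer nitrogen?

B: O6-C4 is 1.26 Å at the top, and at the top Ru3-N1 stands at 2.18 Å.

A: Where does O6 go at the finish?

B: The step ends at an ion pair, in which O6 is held by H1 on N1.

A: Does H3 keep any contact with the metal there?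

B: Though it is not drawn, at the end H3 is still held by Ru3 as well.

A: Now the energies.

B: OrbMol v2 aims to copy ωB97M-V/def2-TZVPD; a small network trained at this level on like steps corrected the electronic energies.

A: So what is the barrier?

B: Gas-phase electronic energy is meant, measured from the first minimum. The ketone and the complex face a climb of 7.9 kcal/mol to the saddle point. The start is one located arrangement of the partners, in one conformer, which need not be the lowest.

A: And where does the ion pair lie?

B: The end lies 4.2 kcal/mol above the start, and the pair faces a barrier of 3.7 kcal/mol for the way back. The electronic energies hold no zero-point energy, and a hydrogen moves in this step.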